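Exam question: describe the path of the reaction `C[S@:5](=O)c1ccco1.C1CC1[C:9](=[O:7])[O:3][OH:1]>>C[S:5](=O)(c1ccco1)=[O:1].C1CC1[C:9]([OH:7])=[O:3]` bond by bond and give its barrier.

Answer: the sulfur atom S5 of the sulfoxide `C[S@:5](=O)c1ccco1` carries a methyl group, an oxygen atom and a furan ring, joined through the ring carbon next to the ring oxygen. The peracid `C1CC1[C:9](=[O:7])[O:3][OH:1]` has a cyclopropyl group on its carbonyl carbon C9. C9 is double-bonded to O7 and single-bonded to O3, O3 is joined to O1, and O1 carries H1. In the products `C[S:5](=O)(=[O:1])c1ccco1` and `[O:3]=[C:9]([OH:7])C1CC1`, S5 holds O1 as a second oxygen, and C9 has O3 as its doubly bonded oxygen and O7 as the oxygen bearing H1. Reading the two sides against each other, two bonds form, S5-O1 and H1-O7, and two break, O1-H1 and O1-O3. O3-C9 rises to a double bond and C9-O7 drops to a single bond. So O1 passes from the peracid to S5, and H1 passes from O1 to O7.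

The step drawn here, read from left to right, is an oxidation of a sulfoxide to a sulfone by a peracid. The barrier is computed for the neutral sulfoxide and the neutral peracid in the gas phase, so it gives no rate, and this step alone does not show how a sulfoxide compares with its sulfide.

The calculation supplies the rest. Here the level is B3LYP-D3(BJ)/def2-SVP in the gas phase, energies are told in electronic energy and a barrier is measured from the complex of the two partners, save where something else is named. Charges are IAO charges and bond orders are Wiberg bond orders in the IAO basis.

The atom to watch is O1, with S5-O1, O1-O3 and O1-H1, and with H1-O7 beside them. 25% of the way along the stretch of the path in which the bonds change, the electronic energy at B3LYP-D3(BJ)/def2-SVP in the gas phase lies 14.3 kcal/mol above the complex of the two partners; S5-O1 measures 2.21 Å (bond order 0.22), H1-O7 measures 1.67 Å (0.13), O1-H1 measures 1.00 Å (0.73), O1-O3 measures 1.65 Å (0.70).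

Where does the transition state lie? The transition state comes at 41% of the stretch of the path in which the bonds change. The climb to it comes out as a barrier of 16.3 kcal/mol at B3LYP-D3(BJ)/def2-SVP in the gas phase, in electronic energy, above the complex of the two partners. Beside that stands a barrier of 25.3 kcal/mol at ωB97M-V/def2-TZVP//B3LYP-D3(BJ)/def2-SVP in the gas phase, in electronic energy, above the complex of the two partners.

How far have the four bonds moved at that point? At the transition state the four forming and breaking bonds stand, on average, at 25% of their change in bond order; under 40% counts as early and over 60% as late, so it is early; the per cent of the stretch measures something else, the place on the way. Which of the bonds at O1 has come furthest there? O1-O3 is further along than S5-O1 at the transition state, and at the transition state, O1-H1 is less advanced than S5-O1.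

Do the bonds change together or one after the other? Along the path S5-O1 lags behind O1-O3, and along the path S5-O1 changes before H1-O7. Along the path H1-O7 and O1-H1 change together. The path has a single stage.

At what points of the stretch does each bond reach the middle of its change? O1-O3 has made half of its change by 42% of the stretch of the path in which the bonds change, and S5-O1 has made half of its change by 59% of that stretch. For the two bonds at H1, H1-O7 has made half of its change by 84% of that stretch, and O1-H1 has made half of its change by 84% of that stretch.

The atom to look at next is H1, drawn on O1 in the peracid and on O7 in the acid product. 98% of the way along the stretch of the path in which the bonds change, the electronic energy at B3LYP-D3(BJ)/def2-SVP in the gas phase lies 24.3 kcal/mol below the complex of the two partners; S5-O1 measures 1.62 Å (bond order 1.00), H1-O7 measures 1.01 Å (0.68), O1-H1 measures 1.58 Å (0.17), O1-O3 measures 2.28 Å (0.03). From the point at 98% of that stretch the energy has 35.9 kcal/mol yet to fall to the minimum at the product end of the path. For the whole step the calculation gives a -60.2 kcal/mol reaction energy at B3LYP-D3(BJ)/def2-SVP in the gas phase, in electronic energy, between the minima at the two ends of the path. Oxidised sulfur needs a larger basis than def2-SVP. This step's reaction energy is better taken from ωB97M-V/def2-TZVP, which on the same geometries gives -74.8 kcal/mol.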